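A: Bonds first, in `c1ccc(-c2ccc[c:9]([N:5]=[N+:4]=[N-:3])[n:1]2)cc1>>c1ccc(-c2ccc[c:9]3[n:5][n:4][n:3][n:1]23)cc1`: N1-N3 forms, and no bond breaks.

B: What of the other bonds around that ring?

A: By the computed bond orders, C9-N5 goes up in order and N4-N3 goes down. N1 is the ring nitrogen beside C9, and C9 carries the azide through N5. The end nitrogen N3 reaches back to N1, so a five-membered ring of N1, C9, N5, N4 and N3 appears, fused to the six-membered ring that bears the phenyl group.

B: The step drawn here, read from left to right, is an azide-tetrazole ring closure. Where were the structures found, and what is open?

A: The saddle point and the minima on both sides were optimised at B3LYP-D3(BJ)/def2-SVP, and every other level is a single point on those structures. The level is B3LYP-D3(BJ)/def2-SVP in the gas phase and the energies are given in electronic energy, unless something else is named; a barrier is counted from the reactant at its lowest located minimum. Two questions are open: how high is the saddle point, and how far do the numbers differ from level to level?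

B: How high, then?

A: The calculation gives a 20.6 kcal/mol barrier in electronic energy above the reactant at its lowest located minimum at B3LYP-D3(BJ)/def2-SVP in the gas phase.

B: And the two sides of the step?

A: Between them stands a 2.9 kcal/mol reaction energy in electronic energy between the separate, relaxed molecules of the two sides at B3LYP-D3(BJ)/def2-SVP in the gas phase.

B: Now keep the name of the hybrid and change the basis set: what does B3LYP-D3(BJ)/def2-TZVP give?

A: Here the step has a 19.9 kcal/mol barrier in electronic energy above the reactant at its lowest located minimum at B3LYP-D3(BJ)/def2-TZVP//B3LYP-D3(BJ)/def2-SVP in the gas phase. Set against B3LYP-D3(BJ)/def2-SVP, B3LYP-D3(BJ)/def2-TZVP//B3LYP-D3(BJ)/def2-SVP moves the barrier, counted from the reactant at its lowest located minimum, by 0.6 kcal/mol, which counts as about the same, both in electronic energy in the gas phase. For the two sides, the step has a 2.5 kcal/mol reaction energy in electronic energy between the separate, relaxed molecules of the two sides at B3LYP-D3(BJ)/def2-TZVP//B3LYP-D3(BJ)/def2-SVP in the gas phase.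

B: What about M06-2X/6-311+G(d,p)?

A: That single point yields a 21.8 kcal/mol barrier in electronic energy above the reactant at its lowest located minimum at M06-2X/6-311+G(d,p)//B3LYP-D3(BJ)/def2-SVP in the gas phase. Set against B3LYP-D3(BJ)/def2-SVP, M06-2X/6-311+G(d,p)//B3LYP-D3(BJ)/def2-SVP raises the barrier, counted from the reactant at its lowest located minimum, by 1.2 kcal/mol, both in electronic energy in the gas phase. Beside it stands a -1.5 kcal/mol reaction energy in electronic energy between the separate, relaxed molecules of the two sides at M06-2X/6-311+G(d,p)//B3LYP-D3(BJ)/def2-SVP in the gas phase.

B: And PBE0-D3(BJ)/def2-TZVP?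

A: The step there shows a 19.6 kcal/mol barrier in electronic energy above the reactant at its lowest located minimum at PBE0-D3(BJ)/def2-TZVP//B3LYP-D3(BJ)/def2-SVP in the gas phase. Next comes a -3.0 kcal/mol reaction energy in electronic energy between the separate, relaxed molecules of the two sides at PBE0-D3(BJ)/def2-TZVP//B3LYP-D3(BJ)/def2-SVP in the gas phase.

B: And the last single point?

A: The saddle point comes out with a 19.7 kcal/mol barrier in electronic energy above the reactant at its lowest located minimum at ωB97M-V/def2-TZVP//B3LYP-D3(BJ)/def2-SVP in the gas phase. The two sides stand at a -3.1 kcal/mol reaction energy in electronic energy between the separate, relaxed molecules of the two sides at ωB97M-V/def2-TZVP//B3LYP-D3(BJ)/def2-SVP in the gas phase. Set against B3LYP-D3(BJ)/def2-SVP, ωB97M-V/def2-TZVP//B3LYP-D3(BJ)/def2-SVP moves the barrier, counted from the reactant at its lowest located minimum, by 0.9 kcal/mol, which counts as about the same, both in electronic energy in the gas phase.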